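The forecaster could see the two drawn molecules, the list of bonds that change, and the shape asked for: a ring of six reacting atoms, exo, s-cis, boron anti. It could see no length, no bond order and no energy from the calculation.

What is on the page? Partner A is `N#C[c:1]1[cH:4][cH:5]o[cH:2]1`, which bears C1, C2, C4 and C5, and partner B is `[CH2:6]=[CH:7]/C(N)=[O+]/[B-](F)(F)F`, which bears C6 and C7. The five-membered ring of partner A holds one oxygen atom and carries a cyano group on C1. In partner B the amide oxygen is bound to a boron atom with three fluorine atoms. C5-C6 forms and C2-C7 forms, and the product is a bicycle bridged by the ring oxygen.

How high should the barrier be? The forecaster reasoned that partner A would be a reluctant diene, and that the cyano group would take electron density out of the ring. It thought that the boron atom on the oxygen would pull down the acceptor orbital of partner B. The forecaster concluded that the barrier would stand above what it thought typical of an activated cycloaddition of this kind, once the cost of bringing two molecules into one was counted.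

How long should the two new bonds be at the saddle point? The forecaster argued that C6 would attack C5, so that C5-C6 should be the shorter bond and C2-C7 the longer one. It judged that the transition state would be central.

Now the geometry. The optimised saddle point has C5-C6 measuring 1.86 Å at the transition state. The forecast of 2.15 Å for C5-C6 was 0.29 Å too long. The other contact appears as C2-C7 measuring 2.44 Å. On this second distance, the forecast of 2.45 Å for C2-C7 was 0.01 Å too long, which counts as a hit.

How far have the bonds come? A convention is needed here: charges are IAO charges and bond orders are Wiberg bond orders in the IAO basis, at B3LYP-D3(BJ)/def2-SVP. By that count C5-C6 has made 63% of its change in bond order at the transition state, while C2-C7 has made 29% of its change in bond order. Over both, the two forming bonds have made 46% of their change in bond order on average. As to where the saddle point lies on the path, the blind forecast that the transition state would be central holds: the transition state is central.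

What does it cost to reach this geometry? For the energies, unless something else is named, an energy here is a free energy (harmonic, 1 atm) at ωB97M-V/def2-TZVP on geometries from B3LYP-D3(BJ)/def2-SVP in the gas phase, and a barrier is counted from the separated molecules. Split into its parts, the 21.0 kcal/mol of electronic energy to distort partner A, the 17.2 kcal/mol of electronic energy to distort partner B and the electronic interaction energy of -26.8 kcal/mol between them add up to the barrier of 11.4 kcal/mol in electronic energy above the separated molecules at B3LYP-D3(BJ)/def2-SVP in the gas phase.

What remains is the climb in free energy. The calculation arrives at a barrier of 32.1 kcal/mol in free energy (harmonic, 1 atm) above the separated molecules at ωB97M-V/def2-TZVP//B3LYP-D3(BJ)/def2-SVP in the gas phase. Against this value, the blind forecast of 24.0 kcal/mol for the barrier in free energy (harmonic, 1 atm) above the separated molecules at ωB97M-V/def2-TZVP//B3LYP-D3(BJ)/def2-SVP in the gas phase was 8.1 kcal/mol too low.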